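The dipole `N#CC[C:5]#[N+:4][S-:8]` has two ends as drawn. C5 carries a cyanomethyl group and stands in a triple bond to N4, the atom with the formal positive charge. S8 is bonded to N4 at the other end of the chain and bears the formal negative charge; it carries no further substituent. The cyano group of the side chain lies outside the reacting atoms and is drawn unchanged in both products. The ketone `C1CC[C:2](=[O:9])C1` offers its carbonyl group, with O9 doubly bonded to C2 and C2 flanked by two methylene groups of the ring. That ketone is cyclopentanone, with a ring of five carbon atoms.

An addition across the carbonyl group needs each end of the dipole to meet one carbonyl atom, and the drawing allows this in two ways round. The reaction `N#CC[C:5]#[N+:4][S-:8].C1CC[C:2](=[O:9])C1>>N#CC[C:5]1=[N:4][S:8][C:2]2(CCCC2)[O:9]1` pairs C5 with O9 and S8 with C2: C5-O9 forms, S8-C2 forms, and the result is `N#CC[C:5]1=[N:4][S:8][C:2]2(CCCC2)[O:9]1`. This is the carbon to dipole sulfur path, and its name records that C2 meets S8. The carbon to dipole carbon path: this way round is one of two ways in which these two partners could add; calculation alone does not settle which way such partners take in an experiment. On that path the reaction `N#CC[C:5]#[N+:4][S-:8].C1CC[C:2](=[O:9])C1>>N#CC[C:5]1=[N:4][S:8][O:9][C:2]12CCCC2` pairs C5 with C2 and S8 with O9: C5-C2 forms, S8-O9 forms, and the result is `N#CCC1=NSOC12CCCC2`.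

The two drawings share a good deal. Each product carries a new five-membered ring, joined through one spiro carbon to the carbocycle of the ketone. In both, O9-C2 drops to a single bond. C5-N4 is drawn triple in the dipole and double in each product. The two new rings differ in their links: one holds a new carbon-oxygen and a new sulfur-carbon bond, the other a new carbon-carbon and a new sulfur-oxygen bond.

Three matters stay open. How far have the new bonds come at each transition state? How high does each barrier stand? And what charge do the reacting atoms carry at the two saddle points?

Throughout, the bond orders are of Wiberg's kind, in the IAO basis and the charges are IAO charges, at B3LYP-D3(BJ)/def2-SVP. Geometry comes in here: the optimised saddle point for the pairing of C5 with O9 has lengths of 1.87 Å for C5-O9 and 2.76 Å for S8-C2 at the transition state of the carbon to dipole sulfur path. At the transition state of the carbon to dipole sulfur path, C5-O9 and S8-C2 are about equally far along. For the other pairing, the optimised structure has lengths of 2.02 Å for C5-C2 and 2.43 Å for S8-O9 at the transition state of the carbon to dipole carbon path. Seen from both saddle points, the transition state is early in both paths.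

The heights come next. What follows is electronic energy at ωB97M-V/def2-TZVP on geometries from B3LYP-D3(BJ)/def2-SVP in the gas phase wherever nothing else is named, with each barrier counted from the separated molecules. Taking the two paths in turn, going from the carbon to dipole sulfur path to the carbon to dipole carbon path raises the barrier in electronic energy above the separated molecules at ωB97M-V/def2-TZVP//B3LYP-D3(BJ)/def2-SVP in the gas phase by 16.7 kcal/mol, from 4.6 kcal/mol to 21.3 kcal/mol. On that gap, the carbon to dipole sulfur path is favoured over the carbon to dipole carbon path, of the paths computed. The barriers have a second reading in the calculation: the barrier in electronic energy above the separated molecules at B3LYP-D3(BJ)/def2-SVP in the gas phase on the carbon to dipole sulfur path, 1.6 kcal/mol, is lower than that on the carbon to dipole carbon path, 16.9 kcal/mol. The calculation also sets the two products side by side: the reaction energy in electronic energy between the separate, relaxed molecules of the two sides at ωB97M-V/def2-TZVP//B3LYP-D3(BJ)/def2-SVP in the gas phase on the carbon to dipole sulfur path, -43.9 kcal/mol, is lower than that on the carbon to dipole carbon path, -29.8 kcal/mol.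

The remaining question concerns the charges on the reacting atoms. At the dipole carbon, the charge on C5 at the transition state of the carbon to dipole carbon path, 0.08 e, is more negative than that at the transition state of the carbon to dipole sulfur path, 0.23 e. For the carbonyl atoms, the calculation assigns O9 with a charge of -0.40 e at the transition state of the carbon to dipole sulfur path and C2 with a charge of 0.35 e. Their counterparts carry O9 with a charge of -0.45 e at the transition state of the carbon to dipole carbon path and C2 with a charge of 0.27 e. At the dipole sulfur, the charge on S8 at the transition state of the carbon to dipole carbon path, 0.27 e, is more positive than that at the transition state of the carbon to dipole sulfur path, -0.09 e. Does the barrier go along with the charge on S8? In this pair the lower barrier in electronic energy above the separated molecules at ωB97M-V/def2-TZVP//B3LYP-D3(BJ)/def2-SVP in the gas phase goes with the more negative charge on S8 at the transition state.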